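Blind to every number of the calculation, the forecaster saw only the drawn structures, the bonds that change, the level and the medium. Drawn with its reacting atoms labelled, the step is `CC[C@H:8](COC)[C:2](=O)[N:5]=[N+:1]=[N-:3]>>CC[C@H:8](COC)[N:5]=[C:2]=O.[N:1]#[N:3]`. The step drawn here, read from left to right, is a Curtius rearrangement.

In the reactant `CC[C@H:8](COC)[C:2](=O)[N:5]=[N+:1]=[N-:3]`, the carbonyl carbon C2 carries the oxygen, the secondary carbon C8 and the azide chain, which runs from N5 through N1 to N3. C8 bears an ethyl group, a methoxymethyl group and a hydrogen. On the right of the arrow stand the isocyanate `CC[C@H:8](COC)[N:5]=[C:2]=O` and dinitrogen `[N:1]#[N:3]`. One bond forms, C8-N5, and two break, C8-C2 and N5-N1. C8 thus moves from C2 to N5, so C2-N5 rises to a double bond and N1-N3 leaves as the triple bond of dinitrogen.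

The forecaster pictured these three bond events as one motion. It argued that the nitrogen-nitrogen double bond N5-N1 would have to stretch well before C8 could bond to N5, and it reasoned that the barrier would stem from this demand. A secondary carbon should migrate more readily than a methyl or primary carbon. Its alkyl arms should also stabilize the bridging carbon. The forecaster expected a barrier slightly under that of a simple unbranched acyl azide. The methoxymethyl group was thought to act only inductively. From these points the forecaster inferred a single value for the barrier.

For the geometry the forecaster expected the loss of dinitrogen to run ahead of the alkyl shift. N5-N1 should be clearly stretched at the transition state. C8 should sit in a bridging position between C2 and N5, and the forming bond to N5 should still be long. The breaking bond to C2 should be somewhat elongated. The forecaster judged that the bond-order changes would stand about midway and that the transition state would be central.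

Energies come next. The level is ωB97M-V/def2-TZVP//B3LYP-D3(BJ)/def2-SVP in the gas phase and the energies are given in electronic energy, unless something else is named; a barrier is counted from the minimum at the reactant end of the path. For the overall change the calculation gives a -54.9 kcal/mol reaction energy in electronic energy between the minima at the two ends of the path at ωB97M-V/def2-TZVP//B3LYP-D3(BJ)/def2-SVP in the gas phase. To get there the molecule has to pass a barrier of 26.1 kcal/mol in electronic energy above the minimum at the reactant end of the path at ωB97M-V/def2-TZVP//B3LYP-D3(BJ)/def2-SVP in the gas phase. The blind forecast of 27.0 kcal/mol for the barrier in electronic energy above the minimum at the reactant end of the path at ωB97M-V/def2-TZVP//B3LYP-D3(BJ)/def2-SVP in the gas phase was 0.9 kcal/mol too high, which counts as a hit.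

The geometry of the climb can now be followed bond by bond. The path has a single stage. The link to the departing nitrogen starts with an N5-N1 distance of 1.24 Å at the reactant end of the path and goes over to an N5-N1 distance of 1.79 Å at the transition state. The forecast of 1.60 Å for N5-N1 was 0.19 Å too short. The migrating carbon starts with a C8-C2 distance of 1.51 Å at the reactant end of the path, and the computed saddle point has a C8-C2 distance of 1.59 Å at the transition state. The new bond ends with a C8-N5 distance of 1.44 Å at the product end of the path, and on the way there the structure has a C8-N5 distance of 2.19 Å at the transition state. The forecast of 2.05 Å for C8-N5 was 0.14 Å too short, which counts as a hit.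

How far has each bond come, and where has the charge gone? The charges are IAO charges and the bond orders are of Wiberg's kind, in the IAO basis, at B3LYP-D3(BJ)/def2-SVP. The central nitrogen goes from 0.36 e on N1 at the reactant end of the path to 0.14 e on N1 at the transition state. Its neighbour goes from -0.32 e on N5 at the reactant end of the path to -0.26 e on N5 at the transition state. The migrating carbon goes from -0.15 e on C8 at the reactant end of the path to -0.11 e on C8 at the transition state. The carbonyl carbon goes from 0.43 e on C2 at the reactant end of the path to 0.41 e on C2 at the transition state.

The three bonds that form or break appear as C8-N5 with a bond order of 0.15, C8-C2 with a bond order of 0.77 and N5-N1 with a bond order of 0.48. The bond order of C8-C2 at the transition state, 0.77, is larger than that of N5-N1, 0.48. The two remaining bonds on the list stand as C2-N5 with a bond order of 1.45 at the transition state and N1-N3 with a bond order of 2.87. Measured against the end of the path, C8-N5 has covered 15% of the way to its product bond order; C8-C2 has covered 20% of the way to its product bond order; N5-N1 has covered 67% of the way to its product bond order. On average the three forming and breaking bonds stand at 34% of their change in bond order, and the computed structure has a synchronicity of 0.51 at the transition state. N5-N1 is further along than C8-N5 at the transition state, and N5-N1 is further along than C8-C2 at the transition state. Along the path C8-N5 lags behind N5-N1, and along the path C8-C2 lags behind N5-N1. The blind forecast that the transition state would be central does not hold: this is an early transition state.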